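The forecaster thought first of a four-centre fragmentation, with all the changing bonds handled at one saddle point. Let us put the reactant on the board, `[H]/N=[CH:8]\[C:2](=O)[CH:7](C)[CH:9]=O`, and beside it the two products, `C[CH:7]=[C:2]=O` and `[H]/N=[CH:8]\[CH:9]=O`. In the reactant C8, the imine carbon, is bonded to the ketone carbon C2. C2 is bonded to C7, which bears the methyl group, and C7 is bonded to the aldehyde carbon C9. Between the reactant and the products C2-C8 breaks, C7-C9 breaks and C9-C8 forms. The four labelled carbons make up a ring of four atoms at the saddle point.

The forecaster reasoned that such a small ring would be poorly set up for orbital overlap. It reasoned that the imine carbon would have to bridge two centres across a short chain. The forecaster thought the imine nitrogen could take up some charge at that carbon, and it thought the aldehyde carbon should be a reasonable acceptor. The forecaster judged that nothing would relieve the cost of the four-centre arrangement, so it expected a high barrier. For the geometry, it expected the breaking bond from the ketone carbon to be stretched and the forming bond to be only slightly shorter than that. The forecaster concluded that the transition state would be central.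

Now we turn to the calculation, geometry before energy. The saddle point shows 1.82 Å for C9-C8 and 1.65 Å for C7-C9 and 2.21 Å for C2-C8 at the transition state. For the electronic side we need a convention: the charges are IAO charges and the bond orders are of Wiberg's kind, in the IAO basis, at B3LYP-D3(BJ)/def2-SVP on the data set's geometries. On how far the bonds have changed: C2-C8 has made 76% of its change in bond order at the transition state, and C9-C8 has made 59% of its change in bond order. The third bond of the ring is C7-C9, and here C7-C9 has made 24% of its change in bond order. We can set two of them side by side: at the transition state, C2-C8 is further along than C7-C9. Over the whole ring, on average the three forming and breaking bonds stand at 53% of their change in bond order at the transition state. The calculation also gives C7-C2 with a bond order of 1.13. For the charges on the ketene end we find C2 with a charge of 0.50 e and C7 with a charge of -0.20 e.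

How high does this saddle point stand? A word on bookkeeping: energies are given in electronic energy at B3LYP-D3/TZVP in the gas phase, unless something else is named, and a barrier is counted from the reactant as the data set optimised it on its own. The energies are the RGD1 data set's own, at B3LYP-D3/TZVP; the set assigned the saddle point to this reaction with a trained classifier and reports no path followed from it at a DFT level; bond orders and charges are ours, at B3LYP-D3(BJ)/def2-SVP on the data set's geometries. The calculation gives a barrier in electronic energy at B3LYP-D3/TZVP in the gas phase (above the reactant as the data set optimised it on its own) that comes to 75.0 kcal/mol. For the balance of the two sides it gives a reaction energy in electronic energy at B3LYP-D3/TZVP in the gas phase (between the molecules of the two sides, each as the data set optimised it on its own) that comes to 26.0 kcal/mol. For the way back, from methylketene and the imino aldehyde, it gives a 48.9 kcal/mol reverse barrier in electronic energy at B3LYP-D3/TZVP in the gas phase (above the separate products, each as the data set optimised it on its own).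

We go through the items one at a time. On the height: the blind forecast of 50.0 kcal/mol for the barrier in electronic energy at B3LYP-D3/TZVP in the gas phase (above the reactant as the data set optimised it on its own) came out 25.0 kcal/mol too low. On the forming bond: the blind forecast of 2.05 Å for C9-C8 at the transition state came out 0.23 Å too long. On the breaking bond at the ketone carbon: the forecast of 2.15 Å for C2-C8 came out 0.06 Å too short, which counts as a hit. On the position of the saddle point: the blind forecast that the transition state would be central holds: the saddle point is central.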